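The forecaster thought first of a carbonyl group and an alkyne closing a four-membered ring, and it reasoned that such a closure should be hard going. The two reactants are `N[CH:3]=[O:5]` and `O[C:2]#[CH:9]`, and the product is `N[C@H:3]1[O:5][C:2](O)=[CH:9]1`. Read off the drawings, two new bonds are needed. C3-C9 forms between the carbonyl carbon and the hydrogen-bearing end of the alkyne. O5-C2 forms between the carbonyl oxygen and the alkyne carbon that carries the hydroxyl group. In the drawn product C3-O5 drops to a single bond, C2-C9 drops to a double bond, and the reacting atoms make a ring of four.

The forecaster reasoned that the orbitals of the two partners could not line up for an even closure, and it expected the small ring to add to the cost. The forecaster argued that the hydroxyl group on C2 would push electron density to C9, so that C9 should be the attacking carbon. The forecaster pictured C3 as the carbon that would take the attack, and it thought the amino group would blunt C3 by donating into the carbonyl group. It reasoned that the carbon-carbon contact should therefore be the tighter one at the transition state, while the oxygen-carbon contact was expected to stand at a clearly greater separation. The forecaster judged that the weakened carbonyl partner and the small ring should make for a demanding climb. The forecaster assumed that swapping two pi bonds for two sigma bonds would release enough energy to keep the transition state from being late, and it concluded that the transition state should be central.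

The RGD1 data set reports no path followed from this saddle point at a DFT level; it assigned the saddle point to this reaction with a trained classifier. The saddle point and the energies are the set's: electronic energies at B3LYP-D3/TZVP in the gas phase, each side as the set optimised it, each molecule on its own. Ours, at B3LYP-D3(BJ)/def2-SVP on the set's geometries, are the bond orders (Wiberg, IAO basis) and the IAO charges.

The geometry of the four-membered ring at the saddle point comes next. The calculation gives lengths of 2.50 Å for C3-C9 and 1.56 Å for O5-C2 at the transition state. The bond orders speak to the same two contacts: the bond order of O5-C2 at the transition state, 0.67, is larger than that of C3-C9, 0.19. On how far each has come: C3-C9 has made 19% of its change in bond order at the transition state, and O5-C2 has made 63% of its change in bond order. At the transition state, C3-C9 is less advanced than O5-C2. For the pair as a whole, on average the two forming bonds stand at 41% of their change in bond order at the transition state, and the calculation gives a synchronicity of 0.46 at the transition state.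

The two multiple bonds of the reactants are also part of this picture. The calculation gives a C3-O5 bond order of 1.31 at the transition state and a C2-C9 bond order of 2.03. The charges around the ring say where the electrons sit. On the formamide side the calculation finds C3 with a charge of 0.32 e and O5 with a charge of -0.33 e. On the alkyne side it finds C2 with a charge of 0.24 e and C9 with a charge of -0.59 e.

Now the energies. The calculation gives a barrier of 41.4 kcal/mol above the separate reactants. For the step as a whole it gives a reaction energy of -13.3 kcal/mol. For the back reaction it gives a reverse barrier above the product that comes to 54.7 kcal/mol.

That leaves the forecast, item by item. On the carbon-carbon contact: the blind forecast of 2.05 Å for C3-C9 at the transition state was 0.45 Å too short. On the oxygen-carbon contact: the forecast of 2.40 Å for O5-C2 was 0.84 Å too long. On the height of the climb: the blind forecast of 33.0 kcal/mol for the barrier was 8.4 kcal/mol too low. On the position of the saddle point: the blind forecast that the transition state would be central holds: the saddle point is central.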